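Look at the ring in `CC(C)C[C:1]1=[CH:8][CH2:4][N:5]=[N:2][C@H:9]1C`, class, and begin with what hangs on it. C1 carries the isobutyl chain, and C9, its neighbour in the ring, carries a methyl group and one hydrogen. C4 is an unsubstituted methylene with two hydrogens, and C8, between C4 and C1, bears one hydrogen. You can walk around the ring: C1, C8, C4, N5, N2, C9 and back to C1, six atoms in all. C1 and C8 share a double bond, and N5 and N2 share another. N5 is tied to C4 and N2 to C9, and those two carbons are the saturated ones in the ring. Now write the step out in full: `CC(C)C[C:1]1=[CH:8][CH2:4][N:5]=[N:2][C@H:9]1C>>CC(C)C/[C:1]([CH:8]=[CH2:4])=[CH:9]\C.[N:5]#[N:2]`. As drawn, from left to right, this step is a retro-Diels-Alder loss of dinitrogen from a 3,6-dihydropyridazine to a diene.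

What must change? C4-N5 and C9-N2 break. The two nitrogens leave as `N#N`. C4-C8 rises to a double bond, C1-C9 rises to a double bond, and C8-C1 drops to a single bond. Notice that C1 and C9 are ring neighbours, so the new double bond joins the carbon with the isobutyl chain to the carbon with the methyl group. What is left on the carbon side? The diene `[CH2:4]=[CH:8]/[C:1](=[CH:9]/C)CC(C)C`, with C4 as its methylene end.

What could be forecast from these structures alone? The forecaster reasoned that the departure of dinitrogen should give an enormous driving force. The forecaster concluded that the transition state should resemble the reactant and come early. The forecaster expected the stability of the products to pull the barrier down. To the forecaster, the two breaking bonds were not equivalent. The forecaster reasoned that the methyl group should stabilize the loosening of C9-N2, and that breaking at the substituted carbon should lead. The forecaster concluded that C9-N2 would change before C4-N5. The forecaster assumed that no intermediate would form and that the path would run in one stage.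

Now to the calculation. What follows is electronic energy at B3LYP-D3(BJ)/def2-SVP in the gas phase wherever nothing else is named, with each barrier counted from the minimum at the reactant end of the path. By bond order is meant the Wiberg bond order in the IAO basis, by charge the IAO charge.

Keep your eye on the two carbon-nitrogen bonds as you move along the path from the reactant end. Your opening stop lies on the climb. At 25% of the stretch of the path in which the bonds change the electronic energy at B3LYP-D3(BJ)/def2-SVP in the gas phase is 8.6 kcal/mol above the minimum at the reactant end of the path, with C4-N5 at 1.80 Å (bond order 0.63), C9-N2 at 1.84 Å (0.59).

Where is the saddle point itself? The transition state comes at 26% of the stretch of the path in which the bonds change. The blind forecast that the transition state would be early holds: judged by how far the bond changes have come, the transition state is early.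

How high is this pass? The calculation gives an 8.6 kcal/mol barrier in electronic energy above the minimum at the reactant end of the path at B3LYP-D3(BJ)/def2-SVP in the gas phase. Beside it stands a 12.0 kcal/mol barrier in electronic energy above the minimum at the reactant end of the path at ωB97M-V/def2-TZVP//B3LYP-D3(BJ)/def2-SVP in the gas phase. The blind forecast of 27.0 kcal/mol for the barrier in electronic energy above the minimum at the reactant end of the path at B3LYP-D3(BJ)/def2-SVP in the gas phase was 18.4 kcal/mol too high.

What about the sequence of the two breaking bonds? The blind forecast that C9-N2 would change before C4-N5 along the path does not hold: along the path C9-N2 and C4-N5 change together. Look at the midpoint of each bond's change: C4-N5 is half changed at 34% of the stretch of the path in which the bonds change, and C9-N2 is half changed at 33% of that stretch. And at the saddle point? At the transition state, C9-N2 and C4-N5 are about equally far along.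

How many stages does the path have? The blind forecast that the path would run in one stage holds: the path runs in one stage.

Move on now to the far side of the pass, where you can read the same two bonds again. At 97% of the stretch of the path in which the bonds change the electronic energy at B3LYP-D3(BJ)/def2-SVP in the gas phase is 21.6 kcal/mol below the minimum at the reactant end of the path, with C4-N5 at 2.57 Å (bond order 0.05), C9-N2 at 2.49 Å (0.06). At 97% of that stretch the path is not yet at its end: the energy there lies 9.8 kcal/mol above the minimum at the product end of the path. The whole step comes out with a -31.4 kcal/mol reaction energy in electronic energy between the minima at the two ends of the path at B3LYP-D3(BJ)/def2-SVP in the gas phase.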